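Which bonds have to be made and broken in `Cl[C:7]#[CH:2].Cl[B:5](Cl)[Cl:1]>>Cl/[C:7](=[CH:2]/[B:5](Cl)Cl)[Cl:1]`, and what does the calculation say of its two sides?

The step drawn here, read from left to right, is a haloboration of an alkyne, boron and the halogen adding to one side over four centres.

C2-B5 and C7-Cl1 are the two new bonds of the product side, and B5-Cl1 is the one bond that breaks. The left side holds two molecules. The first, `Cl[C:7]#[CH:2]`, is chloroacetylene, a terminal alkyne whose triple bond joins C2, which bears the hydrogen, to C7, which bears a chlorine. The second, `Cl[B:5](Cl)[Cl:1]`, is boron trichloride, with three chlorines on B5, and Cl1 is the one of these that changes partner. The right side holds one molecule, `Cl/[C:7](=[CH:2]/[B:5](Cl)Cl)[Cl:1]`, an alkene with a double bond between C2 and C7 and a dichloroboryl group on C2. Boron is attached to the hydrogen-bearing carbon C2, and Cl1 to the chlorine-bearing carbon C7, which thereby carries two chlorines. As drawn, B5 and Cl1 stand cis to each other across the double bond between C2 and C7.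

For both reaction energies the reactant side's energy is taken off the product side's: a difference between the separate, relaxed molecules of the two sides; the class is one in which two molecules become one; geometries, harmonic frequencies and energies are all computed at B3LYP-D3(BJ)/def2-SVP in the gas phase.

The correction of this step is +2.5 kcal/mol: its reaction energy is -27.5 kcal/mol in electronic energy and -25.0 kcal/mol with zero-point energy.

Joining two molecules into one turns part of their free motion into vibrations; each vibration holds zero-point energy even at absolute zero, and the product side carries more of that energy.

Over all 22,029 computed steps in which two molecules become one, whatever their class, none larger than 28 non-hydrogen atoms, the corrections centre on a median of +4.5 kcal/mol, with four in five between +3.4 kcal/mol and +5.6 kcal/mol; a step of an unknown class can go by this: add 4.5 kcal/mol to its electronic reaction energy, give or take 1.1 kcal/mol. That count is mostly of cycloadditions, though, and a whole class of any kind can lie outside its margin.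

+2.7 kcal/mol is the median correction of 62 counted steps of this one class; four in five of them lie from +2.4 kcal/mol to +3.1 kcal/mol; the step told here stands inside that range.

With the class known, add 2.7 kcal/mol to a further step's electronic reaction energy to get the one with zero-point energy, with a margin of 0.4 kcal/mol (how far that range reaches from its median); the margins told here describe the correction's spread, not the reaction energy's accuracy.

On this step, by the count of molecules alone, -27.5 kcal/mol plus 4.5 kcal/mol gives -23.0 kcal/mol, 2.0 kcal/mol from the computed -25.0 kcal/mol: outside the count's margin of 1.1 kcal/mol.

By the class's median, -27.5 kcal/mol plus 2.7 kcal/mol, the estimate for this step is -24.8 kcal/mol: a gap of 0.2 kcal/mol to the computed -25.0 kcal/mol, inside the class's margin of 0.4 kcal/mol; on this step the class's rule is the closer of the two.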